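The 3-chlorophenyl member: `CC[N+:1](=[CH2:8])[O-:5].Clc1cccc([C:2]#[N:9])c1>>CC[N:1]1[CH2:8][N:9]=[C:2](c2cccc(Cl)c2)[O:5]1`. The oxazol-2-yl member: `CC[N+:1](=[CH2:8])[O-:5].c1coc([C:2]#[N:9])n1>>CC[N:1]1[CH2:8][N:9]=[C:2](c2ncco2)[O:5]1`. The two reactions shown share their class: either one, taken from left to right as drawn, is a 1,3-dipolar cycloaddition of a nitrone to a cyano group.

Only the group on C2 differs: the 3-chlorophenyl member carries a 3-chlorophenyl group there, the oxazol-2-yl member an oxazol-2-yl group. The left-hand side of each reaction holds two separate molecules. One is the same nitrone in both members: N1 bears an ethyl group and a formal positive charge, is double-bonded to the methylene carbon C8, and is bonded to O5, which bears a formal negative charge. The other molecule has C2 triple-bonded to N9. The right-hand side of each reaction holds one uncharged molecule, a five-membered ring running N1, C8, N9, C2, O5 and back to N1. Two bonds are new on that side: C8-N9 forms, and O5-C2 forms. No bond is gone: C8-N1 drops to a single bond, and N9-C2 drops to a double bond. On both sides the changed group sits directly on C2, an atom whose bonds change. In the 3-chlorophenyl member the chlorine stands further off, on the benzene ring of the group. In the oxazol-2-yl member the atom of the group bonded to C2 stands between the ring oxygen and the ring nitrogen.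

The same structures, those optimised at B3LYP-D3(BJ)/def2-SVP, are used at both levels; gas phase and electronic energy are common to the four reaction energies; lower means further towards the negative; at 1.0 kcal/mol or less apart, two reaction energies are too close to call; a reaction energy is, for both members, the difference between the separate, relaxed molecules of the two sides, left-hand side subtracted from right-hand side. The 3-chlorophenyl member has a reaction energy of -22.8 kcal/mol at B3LYP/def2-SVP, the oxazol-2-yl member one of -24.5 kcal/mol: a difference of 1.7 kcal/mol, and the oxazol-2-yl member lies lower. At B3LYP-D3(BJ)/def2-SVP, -29.1 kcal/mol is computed as the reaction energy of the 3-chlorophenyl member, -29.1 kcal/mol as that of the oxazol-2-yl member; the two are the same to the tenth: too close to call. Run the oxazol-2-yl member's reaction forwards and the 3-chlorophenyl member's backwards, on paper: the energy of that exchange is the oxazol-2-yl member's reaction energy less the 3-chlorophenyl member's. The 3-chlorophenyl member's reaction energy shifts by -6.3 kcal/mol between B3LYP/def2-SVP and B3LYP-D3(BJ)/def2-SVP; the oxazol-2-yl member's shifts by -4.6 kcal/mol; the difference reads -1.7 kcal/mol at B3LYP/def2-SVP and 0.0 kcal/mol at B3LYP-D3(BJ)/def2-SVP and so changes by 1.7 kcal/mol. For this class the count runs over 48 pairs, which draw on 43 reactions: a reaction energy shifts by 5.7 kcal/mol in the median, a difference by 0.5 kcal/mol (sizes only); eight in ten differences change by 0.9 kcal/mol at most; for the 30 pairs that can be ranked at B3LYP/def2-SVP, the ranking at B3LYP-D3(BJ)/def2-SVP is the same in 25, reversed in none and too close to call in 5; this pair is part of that count. If a further pair from the class is to be judged, take the difference at B3LYP-D3(BJ)/def2-SVP to be its value at B3LYP/def2-SVP: within 0.9 kcal/mol of that value eight times out of ten; the lower member stays the lower in 25 of 30 pairs that can be ranked; for a single reaction energy the median shift is 5.7 kcal/mol, two times the difference's 0.5 kcal/mol or more; the accuracy of either level is not what these counts test. This pair's own difference changes by 1.7 kcal/mol between the two settings, outside the rule's 0.9 kcal/mol; the oxazol-2-yl member lies lower at B3LYP/def2-SVP, while at B3LYP-D3(BJ)/def2-SVP no lower member can be named.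

How often such an estimate holds was counted on some computed cases of the class; for further cases it may hold less often.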